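The forecaster had the drawn structures, the list of bonds that change, and the method. It had no energy, no geometry and no bond order from the calculation. The starting material is `NCC(O)(O)C(=O)O`, with labels `O=[C:4](O)[C:9](O)(O)[CH2:6][NH2:5]`. An amino group N5 sits on the methylene carbon C6. C6 is bonded to C9, which carries two hydroxyl groups and the acid carbon C4. The products are `[CH2:6]=[C:9](O)O` and `[NH2:5][C:4](=O)O`. Reading one side against the other, C4-N5 forms, while C9-C4 breaks and C6-N5 breaks. C9-C6 rises to a double bond. The reacting atoms C4, C9, C6 and N5 form a ring of four atoms at the transition state.

From this the forecaster pictured the nitrogen swinging across that ring from the methylene carbon to the acid carbon. It reasoned that a transfer across four centres would suffer from poor orbital overlap. It reasoned further that two strong single bonds would have to be given up while a single new one is made, so the barrier should be high. The forecaster thought the two hydroxyl groups might help the developing double bond, and that the carbonyl oxygen could take up electron density as the nitrogen attacks. It judged these aids too small to change the outcome. The forecaster also assumed that the products would gain no special stability over the reactant, so the transition state should be late. On geometry, it expected the new bond from nitrogen to the acid carbon to be already short at the saddle point. It expected the old bond from nitrogen to the methylene carbon to be stretched, with the nitrogen having migrated for the greater part.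

Now to the optimised structures, starting with geometry. At the start of the path the calculation has C6-N5 measuring 1.45 Å at the reactant end of the path and C9-C4 measuring 1.55 Å. The new bond comes next, and the saddle point shows C4-N5 measuring 1.52 Å at the transition state. On that distance, the forecast of 1.75 Å for C4-N5 was 0.23 Å too long. For reference, the finished carbamic acid has C4-N5 measuring 1.35 Å at the product end of the path. The bond that nitrogen leaves is found as C6-N5 measuring 2.05 Å at the transition state. The forecast of 2.05 Å for C6-N5 was exactly right, which counts as a hit. The carbon-carbon bond of the ring appears with C9-C4 measuring 1.86 Å.

How far has each bond come at that point? A word on definitions: the bond orders are of Wiberg's kind, in the IAO basis and the charges are IAO charges, at B3LYP-D3(BJ)/def2-SVP. The ring at the saddle point carries a C4-N5 bond order of 0.84 at the transition state, a C9-C4 bond order of 0.48 and a C6-N5 bond order of 0.41. The bond between the two carbons that stay joined has a C9-C6 bond order of 1.22. In terms of progress, C4-N5 has made 69% of its change in bond order, and C9-C4 has made 46% of its change in bond order. For the third bond, C6-N5 has made 61% of its change in bond order. As for sequence, along the path C9-C4 lags behind C4-N5, and along the path C4-N5 changes before C6-N5. The whole event is one continuous motion: the path runs in one stage. The saddle point has a single imaginary frequency of 735i cm-1. In that motion, C9-C4 makes up 62% of the stretching of the three forming and breaking bonds in the imaginary mode, and C6-N5 makes up 34% of the stretching of the three forming and breaking bonds in the imaginary mode. Over the ring as a whole, on average the three forming and breaking bonds stand at 59% of their change in bond order at the transition state. Concerning where the saddle point lies, the blind forecast that the transition state would be late does not hold: the saddle point is central.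

That leaves the energies. The convention is this: unless something else is named, an energy here is an electronic energy at ωB97M-V/def2-TZVP on geometries from B3LYP-D3(BJ)/def2-SVP in the gas phase, and a barrier is counted from the minimum at the reactant end of the path. The fragmentation ends with a reaction energy in electronic energy between the minima at the two ends of the path at ωB97M-V/def2-TZVP//B3LYP-D3(BJ)/def2-SVP in the gas phase that comes to -7.0 kcal/mol. Two other functionals were applied to the same geometries, and one of them yields a barrier in electronic energy above the minimum at the reactant end of the path at B3LYP-D3(BJ)/def2-SVP in the gas phase that comes to 66.0 kcal/mol. The other returns a barrier in electronic energy above the minimum at the reactant end of the path at M06-2X/def2-TZVP//B3LYP-D3(BJ)/def2-SVP in the gas phase that comes to 71.1 kcal/mol. The reference method arrives at a barrier in electronic energy above the minimum at the reactant end of the path at ωB97M-V/def2-TZVP//B3LYP-D3(BJ)/def2-SVP in the gas phase that comes to 70.4 kcal/mol. For the height of the climb, the blind forecast of 58.0 kcal/mol for the barrier in electronic energy above the minimum at the reactant end of the path at ωB97M-V/def2-TZVP//B3LYP-D3(BJ)/def2-SVP in the gas phase was 12.4 kcal/mol too low.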